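Start with the drawing, because it already tells you where to look: `Br[C:8]([CH:5]=[CH2:3])=[CH2:6].CC/[CH:4]=[N:2]/C>>CC[C@@H:4]1[CH2:6][C:8](Br)=[CH:5][CH2:3][N:2]1C`. The diene `[CH2:3]=[CH:5][C:8](=[CH2:6])Br` carries a bromine on C8, and the imine `CC/[CH:4]=[N:2]/C` brings its carbon C4 and its nitrogen N2. Two bonds form, C6-C4 and C3-N2, and a ring of six atoms closes. C8-C5 rises to a double bond in the product, and C3-C5, C6-C8 and C4-N2 drop to single bonds. The one change swaps the bromine for a methoxy group, and the diene becomes `[CH2:3]=[CH:5][C:8](=[CH2:6])OC`. The changed group stays on C8. That carbon is part of neither new bond, but it stands right next to C6, one end of the new bond C6-C4.

The forecaster assumed a normal-demand reaction, with the diene supplying electrons to the imine. The forecaster pictured C4 as the electrophilic end of the imine. It reasoned that the methoxy oxygen would push its lone pair into the diene and make C6 nucleophilic. It expected bromine to donate far more weakly and to leave the diene close to unactivated. The forecaster concluded that the methoxy member would have the lower barrier, and it guessed a size for that gap.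

What follows is electronic energy at ωB97M-V/def2-TZVP on geometries from B3LYP-D3(BJ)/def2-SVP in the gas phase, with each barrier counted from the separated molecules, wherever nothing else is named. The blind forecast that the methoxy member would have the lower barrier does not hold: the barrier in electronic energy above the separated molecules at ωB97M-V/def2-TZVP//B3LYP-D3(BJ)/def2-SVP in the gas phase for the bromo member, 22.7 kcal/mol, is lower than that for the methoxy member, 25.6 kcal/mol. On the size of the gap, the blind forecast of 4.0 kcal/mol for the gap by which the methoxy member would lie below the other, both barriers taken in electronic energy above the separated molecules at ωB97M-V/def2-TZVP//B3LYP-D3(BJ)/def2-SVP in the gas phase, came out 6.9 kcal/mol too large. Set side by side, the barrier in electronic energy above the separated molecules at ωB97M-V/def2-TZVP//B3LYP-D3(BJ)/def2-SVP in the gas phase of the methoxy member lies 2.9 kcal/mol above that of the bromo member.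

Now for the two transition states. By bond order is meant the Wiberg bond order in the IAO basis, at B3LYP-D3(BJ)/def2-SVP. The question goes to C6-C4, the new bond beside C8. The share of its change in bond order that C6-C4 has made at the transition state of the bromo member, 25%, is smaller than that at the transition state of the methoxy member, 31%. The other new bond is C3-N2. The two members are about the same in the mean share of their change in bond order that the two forming bonds have made and the share of its change in bond order that C3-N2 has made, all at the transition state. Within the bromo member, C3-N2 is further along than C6-C4 at the transition state of the bromo member. How evenly do the two new bonds form in each member? The synchronicity at the transition state of the methoxy member, 0.79, is larger than that at the transition state of the bromo member, 0.68.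

At the end of the step, the reaction energy in electronic energy between the separate, relaxed molecules of the two sides at ωB97M-V/def2-TZVP//B3LYP-D3(BJ)/def2-SVP in the gas phase for the bromo member, -34.0 kcal/mol, is lower than that for the methoxy member, -32.5 kcal/mol. Last comes the second pair of barriers, where the barrier in electronic energy above the separated molecules at B3LYP-D3(BJ)/def2-SVP in the gas phase for the methoxy member, 19.9 kcal/mol, is higher than that for the bromo member, 16.9 kcal/mol.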